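`C[CH:9]([N:3](N)[CH:6]=[CH2:5])[CH3:7]`

N3 carries an amino group, the vinyl group C6-C5 and the isopropyl carbon C9. C9 bears one plain methyl group and the methyl carbon C7, and C7 holds the hydrogen H7. The step as drawn is `C[CH:9]([N:3](N)[CH:6]=[CH2:5])[CH3:7]>>C[CH:9]=[CH2:7].N/[N:3]=[CH:6]\[CH3:5]`. Set the two sides against each other and the account of bonds can be read off. C5-H7 forms, C7-H7 breaks and C9-N3 breaks. C9-C7 rises to a double bond, N3-C6 rises to a double bond and C6-C5 drops to a single bond. At the transition state the reacting atoms H7, C7, C9, N3, C6 and C5 form a ring of six atoms.

None of this says how the atoms get there, so the forecast deserves a cold look. The forecaster reasoned that six electrons would shift around this ring in one continuous stage through a single saddle. The forecaster argued that the lone pair of the enamine nitrogen N3 would push density toward C5 and make it a ready acceptor for H7. With a heteroatom in the chain and a lone pair to assist, the barrier should lie noticeably below those of purely hydrocarbon fragmentations. The forecaster reasoned that a light hydrogen and an electron-rich acceptor would set C7-H7 moving ahead of the heavier C9-N3 cleavage. The transition state should sit midway along the change, with H7 partly transferred and C9-N3 stretched but unbroken.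

Each of these claims needs a number behind it. The level is B3LYP-D3(BJ)/def2-SVP in the gas phase and the energies are given in electronic energy, unless something else is named; a barrier is counted from the minimum at the reactant end of the path. Throughout, by bond order is meant the Wiberg bond order in the IAO basis.

What do C5-H7, C7-H7 and C9-N3 measure partway up the climb? 26% into the stretch of the path in which the bonds change, the electronic energy at B3LYP-D3(BJ)/def2-SVP in the gas phase stands at 39.3 kcal/mol above the minimum at the reactant end of the path; C5-H7 is 2.05 Å long (bond order 0.05), C7-H7 is 1.10 Å long (0.89), C9-N3 is 1.92 Å long (0.70).

Where does the saddle point lie? The transition state lies at 67% of the stretch of the path in which the bonds change. The blind forecast that the transition state would be central holds: judged by how far the bond changes have come, the transition state is central.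

How does C9-N3 stand against C7-H7 and C5-H7 at that saddle point? C9-N3 is further along than C7-H7 at the transition state, and at the transition state, C9-N3 is further along than C5-H7.

How high does the saddle point stand? The calculation finds a barrier in electronic energy above the minimum at the reactant end of the path at B3LYP-D3(BJ)/def2-SVP in the gas phase that comes to 53.6 kcal/mol. Beside it stands a barrier in electronic energy above the minimum at the reactant end of the path at ωB97M-V/def2-TZVP//B3LYP-D3(BJ)/def2-SVP in the gas phase that comes to 59.2 kcal/mol. On the height of the climb, the blind forecast of 36.0 kcal/mol for the barrier in electronic energy above the minimum at the reactant end of the path at B3LYP-D3(BJ)/def2-SVP in the gas phase came out 17.6 kcal/mol too low.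

And do the bonds change together or one after the other? C9-N3 reaches half of its change at 52% of the stretch of the path in which the bonds change; C7-H7 reaches half of its change at 71% of that stretch; C5-H7 reaches half of its change at 73% of that stretch. Concerning the sequence, the blind forecast that C7-H7 would change before C9-N3 along the path has the numbers leaning against it: they put C9-N3 ahead, though not by enough on every measure for a firm call. As for the shape of the path, the forecast that the path would run in one stage holds: along the path the bonds change in one stage.

Once more the three bonds: what do C5-H7, C7-H7 and C9-N3 measure at the close of the stretch? 99% into the stretch of the path in which the bonds change, the electronic energy at B3LYP-D3(BJ)/def2-SVP in the gas phase stands at 28.0 kcal/mol above the minimum at the reactant end of the path; C5-H7 is 1.12 Å long (bond order 0.87), C7-H7 is 1.95 Å long (0.05), C9-N3 is 2.48 Å long (0.04). At 99% of that stretch the path is not yet at its end: the energy there lies 16.2 kcal/mol above the minimum at the product end of the path. The calculation gives a reaction energy of 11.8 kcal/mol in electronic energy between the minima at the two ends of the path at B3LYP-D3(BJ)/def2-SVP in the gas phase.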